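The groups on and next to the reacting atoms can be read off the reaction as drawn: `c1coc([N:10]=[C:6]=[N:1]c2ncco2)n1.[O:8]=[CH:9][OH:5]>>c1coc([NH:10]/[C:6](=[N:1]/c2ncco2)[O:8][CH:9]=[O:5])n1`. As drawn, from left to right, this step is an addition of a carboxylic acid to a carbodiimide over a ring of six, giving the O-acylisourea. The left side has two molecules. One is a carbodiimide whose central carbon, C6, bears neither hydrogen nor any carbon substituent: its two neighbours are N10 and N1, each joined to it by a double bond. Each of these nitrogens carries an oxazole ring, a ring of five atoms with one oxygen and one nitrogen, attached through the ring carbon that lies between those two heteroatoms. The other molecule is formic acid: C9 bears one hydrogen, a double bond to O8 and a single bond to O5, and O5 bears H5. The right side has one molecule, made up of all the atoms of both reactants. C6-O8 forms, joining the carbonyl oxygen of the acid to the central carbon of the carbodiimide. N10-H5 forms and O5-H5 breaks: H5 passes from O5 to N10. C9-O5 rises to a double bond, and O8-C9 drops to a single bond. N10-C6 also drops to a single bond. In the product, C6 bears three heteroatoms: O8, N10 and, through a double bond, N1. N10 now carries the former H5 beside its oxazole ring, whereas N1 bears no hydrogen. O8 links C6 to a formyl group, in which C9 keeps its hydrogen and O5 is the carbonyl oxygen. Electronic energies in the gas phase are used throughout; each reaction energy is taken between the separate, relaxed molecules of the two sides; both levels are run on one set of geometries, from B3LYP-D3(BJ)/def2-SVP. At B3LYP/def2-SVP this step's reaction energy is -14.0 kcal/mol; at B3LYP-D3(BJ)/def2-SVP it is -18.9 kcal/mol; the shift is -4.9 kcal/mol. Over 71 counted steps of this class, the shift has a median of -5.4 kcal/mol, eight of ten from -6.2 kcal/mol to -4.8 kcal/mol; this step, not one of those counted, lies inside that span. On a further step of the class, take 5.4 kcal/mol off its reaction energy at B3LYP/def2-SVP to estimate the one at B3LYP-D3(BJ)/def2-SVP, with a margin of 0.8 kcal/mol (how far that span reaches from its median); it is the shift's spread that the margin measures: how near either level comes to the true value is another matter. For this step the rule yields -14.0 kcal/mol less 5.4 kcal/mol, that is -19.4 kcal/mol, against -18.9 kcal/mol at B3LYP-D3(BJ)/def2-SVP, a gap of 0.5 kcal/mol, inside the margin; without the median shift the two values lie 4.9 kcal/mol apart.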